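Let us begin at the reactant end of the path, with the two partners as drawn. On one side you have `C=C/[CH:4]=[N+:1](/C)[CH2-:7]`, on the other `C[C:6]#[C:3]CO`, and the whole change reads `C=C/[CH:4]=[N+:1](/C)[CH2-:7].C[C:6]#[C:3]CO>>C=C[C@@H:4]1[N:1](C)[CH2:7][C:3](CO)=[C:6]1C`.

As drawn, from left to right, this step is a 1,3-dipolar cycloaddition of an azomethine ylide to an alkyne.

Take the nitrogen partner. N1 carries a methyl group and a positive charge. C4 is double-bonded to N1 and carries a vinyl group. C7 is a methylene end, singly bonded to N1, and it bears the negative charge as drawn. Now take the alkyne partner. C6 and C3 are joined by a triple bond, C6 carries a methyl group, and C3 carries a hydroxymethyl group.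

Read the right-hand side next. Two bonds form, C4-C6 and C7-C3, and a five-membered ring closes. Walk round it with me: N1, C7, C3, C6, C4 and back to N1. In that ring C4-N1 drops to a single bond, and C6-C3 is drawn double where it was triple. The vinyl group stays on C4, the methyl group stays on C6, and the hydroxymethyl group stays on C3. N1 keeps its methyl group and carries no formal charge on the right-hand side.

You need two conventions for the numbers that come next. Here the level is B3LYP-D3(BJ)/def2-SVP in the gas phase, energies are told in electronic energy and a barrier is measured from the complex of the two partners, save where something else is named. Bond orders are Wiberg bond orders in the IAO basis and charges are IAO charges.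

Keep your eye on C4 and C6, and on C7 and C3. How far apart do those atoms stand, and where is the energy? Once 2% of the stretch of the path in which the bonds change lies behind, the electronic energy at B3LYP-D3(BJ)/def2-SVP in the gas phase has come to 3.1 kcal/mol above the complex of the two partners; C4-C6 measures 2.89 Å (bond order 0.05), C7-C3 measures 2.70 Å (0.08).

Where does the transition state lie? The transition state comes at 29% of the stretch of the path in which the bonds change.

How high is the barrier? In the calculation, the climb comes out as a 5.9 kcal/mol barrier at B3LYP-D3(BJ)/def2-SVP in the gas phase, in electronic energy, above the complex of the two partners. Right beside it stands a 7.0 kcal/mol barrier at ωB97M-V/def2-TZVP//B3LYP-D3(BJ)/def2-SVP in the gas phase, in electronic energy, above the complex of the two partners.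

How far have the bond changes come at the transition state? Judged by how far the bond changes have come at the transition state, 21% on average (under 40% early, over 60% late), the transition state is early; the per cent of the stretch says where it lies on the way, which is another measure. Along the path the bonds change in one stage.

Now stay with C4-C6 and C7-C3 and go on along the path. What do you find toward the close of the stretch? Once 98% of the stretch of the path in which the bonds change lies behind, the electronic energy at B3LYP-D3(BJ)/def2-SVP in the gas phase has come to 50.6 kcal/mol below the complex of the two partners; C4-C6 measures 1.62 Å (bond order 0.92), C7-C3 measures 1.55 Å (0.97).

At 98% of that stretch the path is not yet at its end: the energy there lies 18.6 kcal/mol above the minimum at the product end of the path. For the whole step the calculation gives a -69.2 kcal/mol reaction energy at B3LYP-D3(BJ)/def2-SVP in the gas phase, in electronic energy, between the minima at the two ends of the path.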